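`C[CH:5]=O.NN[N:6]=[CH2:4]`

The carbonyl carbon C5 of `C[CH:5]=O` carries a methyl group, the oxygen and the hydrogen H5. In `[CH2:4]=[N:6]NN` the methylene end C4 is double-bonded to N6, and N6 carries a chain of two further nitrogens.

What has to change on the way to `C[C:5](=O)[CH2:4][NH:6]NN`? In the product C4 is bonded to both C5 and N6, and the former H5 sits on N6. The methyl group and the oxygen remain on C5. So C5-C4 forms as a new bond, H5-N6 forms as a new bond, C5-H5 breaks, and C4-N6 drops to a single bond.

What shape do the reacting atoms take at the saddle point? There C4, C5, H5 and N6 form a ring of four atoms. The saddle point and the minima on both sides were optimised at B3LYP-D3(BJ)/def2-SVP in the gas phase, and each other level named here is a single point on those geometries.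

Two questions are open. How high is this saddle point at the geometry's own level? And what does each other level give for it?

For what comes next, energies are given in electronic energy at B3LYP-D3(BJ)/def2-SVP in the gas phase, unless something else is named, and a barrier is counted from the separated molecules. The step has a 48.3 kcal/mol barrier in electronic energy above the separated molecules at B3LYP-D3(BJ)/def2-SVP in the gas phase.

Now the single point at B3LYP/def2-SVP, which shares its basis set with the geometry's own level. This one gives a 53.2 kcal/mol barrier in electronic energy above the separated molecules at B3LYP/def2-SVP//B3LYP-D3(BJ)/def2-SVP in the gas phase. And the shift between these two levels? In electronic energy in the gas phase, the change from B3LYP-D3(BJ)/def2-SVP to B3LYP/def2-SVP//B3LYP-D3(BJ)/def2-SVP raises the barrier, counted from the separated molecules, by 5.0 kcal/mol.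

Two levels remain, and they share one basis set. Take M06-2X/def2-TZVP to begin with. The single point there yields a 55.2 kcal/mol barrier in electronic energy above the separated molecules at M06-2X/def2-TZVP//B3LYP-D3(BJ)/def2-SVP in the gas phase. What is its shift against the geometry's own level? In electronic energy in the gas phase, the change from B3LYP-D3(BJ)/def2-SVP to M06-2X/def2-TZVP//B3LYP-D3(BJ)/def2-SVP raises the barrier, counted from the separated molecules, by 7.0 kcal/mol.

One level is left. Its single point comes to a 54.7 kcal/mol barrier in electronic energy above the separated molecules at ωB97M-V/def2-TZVP//B3LYP-D3(BJ)/def2-SVP in the gas phase. How large is the shift in this last case? In electronic energy in the gas phase, the change from B3LYP-D3(BJ)/def2-SVP to ωB97M-V/def2-TZVP//B3LYP-D3(BJ)/def2-SVP raises the barrier, counted from the separated molecules, by 6.4 kcal/mol.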